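`CC(C)(C)O/[C:10]([CH:1]=[CH2:9])=[CH:11]/[CH:8]=[CH:7]\[CH3:6]`

We change one thing on the board: the tert-butoxy group on C10 gives way to a methoxy group, and every other atom stays as drawn. Here is the tert-butoxy reaction with its labels: `CC(C)(C)O/[C:10]([CH:1]=[CH2:9])=[CH:11]/[CH:8]=[CH:7]\[CH3:6]>>CC(C)(C)O[C:10](=[CH:1]/[CH3:9])/[CH:11]=[CH:8]\[CH:7]=[CH2:6]`. The methoxy reactant is `C=C/C(=C\C=C/C)OC`, and it goes to `C=C/C=C\C(=C/C)OC`.

Let us read the drawing slowly. H6 leaves C6 and arrives on C9: the H6-C6 bond breaks and the H6-C9 bond forms. Between those two ends runs a chain of seven carbons, C6, C7, C8, C11, C10, C1, C9. Along this chain the double bonds shift: C6-C7, C8-C11 and C10-C1 rise to double bonds, while C7-C8, C11-C10 and C1-C9 drop to single bonds.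

Where does the varied group sit? Its oxygen is bonded directly to C10, an atom of the chain itself. C10 makes no new bond and breaks none, yet both of its chain bonds change order. It stands two bonds from C9 and four bonds from C6.

That leaves us with three open questions. What does the swap do to the barrier? What does the transfer of H6 look like in each transition state? Where does each reaction end?

For the energies, what follows is electronic energy at ωB97M-V/def2-TZVP on geometries from B3LYP-D3(BJ)/def2-SVP in the gas phase wherever nothing else is named, with each barrier counted from the reactant at its lowest located minimum. In the calculation, going from the tert-butoxy member to the methoxy member raises the barrier in electronic energy above the reactant at its lowest located minimum at ωB97M-V/def2-TZVP//B3LYP-D3(BJ)/def2-SVP in the gas phase by 3.0 kcal/mol, from 28.4 kcal/mol to 31.4 kcal/mol.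

We now look at each transition state in turn, with H6 in transit between C6 and C9. For progress along a bond, bond orders are Wiberg bond orders in the IAO basis, at B3LYP-D3(BJ)/def2-SVP. C9 is the destination of the hydrogen and the nearer end to the group, two bonds off, and C6 is its origin. How far has H6-C9 come, then, and how far has H6-C6 gone? H6-C6 and H6-C9 are about equally far along at the transition state of the tert-butoxy member. For the second structure, H6-C6 and H6-C9 are about equally far along at the transition state of the methoxy member.

Where on the path does each saddle point stand? The transition state is central in both members. And how do the two members look side by side, bond by bond and in how evenly the bonds change? The two members are about the same in the mean share of their change in bond order that the two forming and breaking bonds have made, the share of its change in bond order that H6-C9 has made, the share of its change in bond order that H6-C6 has made and the synchronicity, all at the transition state.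

Now the end of the step, with the former H6 on C9 and the double bonds shifted along the chain. The reaction energy in electronic energy between the separate, relaxed molecules of the two sides at ωB97M-V/def2-TZVP//B3LYP-D3(BJ)/def2-SVP in the gas phase for the tert-butoxy member, 1.0 kcal/mol, is lower than that for the methoxy member, 2.5 kcal/mol.

We close by setting a second pair of barriers beside the first: the barrier in electronic energy above the reactant at its lowest located minimum at B3LYP-D3(BJ)/def2-SVP in the gas phase for the tert-butoxy member, 22.9 kcal/mol, is lower than that for the methoxy member, 25.4 kcal/mol.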